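Notes to self on the fragmentation of `C1OC[C@H]2O[C@@H]12` to `C=COCC=O`. The forecaster could see the two drawn structures, the list of bonds that change, the level and the medium. It could see no energy, no length and no bond order. The labelled reaction is `C1O[CH2:9][C@H:2]2[O:6][C@@H:1]12>>C(O[CH:9]=[CH2:2])[CH:1]=[O:6]`.

Reading the drawing: an epoxide is fused to a five-membered cyclic ether. C2 and C1 are the epoxide carbons, O6 is the epoxide oxygen, and C9 is the ring carbon next to C2 that also carries the ring oxygen. C2-C1 breaks, C2-O6 breaks, and C9-H9 breaks. C2-H9 forms. In the product C9-C2 rises to a double bond and O6-C1 rises to a double bond, so an enol ether and an aldehyde hang on one open chain.

The forecaster reasoned that three bonds breaking against one forming means much bonding to reorganise at once. It thought that the ring oxygen on C9 and the carbonyl growing at C1 would help somewhat. Even so, a multi-bond cleavage joined to a hydrogen shift between neighbouring carbons was expected to cost a lot. For C2-C1 the forecaster pictured a bond stretched substantially yet still within bonding range, since it thought that the epoxide carbon-oxygen bond lengthens more readily. The migrating hydrogen should sit roughly midway between C9 and C2. Weighing partly broken bonds against that hydrogen, the forecaster judged the transition state to be central.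

Now the geometry of the saddle point, starting at the hydrogen. The optimised structure has C9-H9 measuring 1.11 Å at the reactant end of the path, and then C9-H9 measuring 1.42 Å at the transition state. On this distance, the forecast of 1.35 Å for C9-H9 came out 0.07 Å too short, which counts as a hit. Its partner is C2-H9 measuring 1.34 Å.

Next the carbon-carbon bond of the epoxide. The calculation finds C2-C1 measuring 1.47 Å at the reactant end of the path and C2-C1 measuring 1.53 Å at the transition state. The forecast of 2.15 Å for C2-C1 came out 0.62 Å too long. The carbon-oxygen bond at the same carbon shows C2-O6 measuring 1.43 Å at the reactant end of the path and C2-O6 measuring 2.10 Å at the transition state.

How far has each bond come? A definition for later: by bond order is meant the Wiberg bond order in the IAO basis, by charge the IAO charge, at B3LYP-D3(BJ)/def2-SVP. For the ring bonds, C2-O6 has covered 68% of the way to its product bond order at the transition state, while C2-C1 has covered 7% of the way to its product bond order. For the hydrogen, C9-H9 has covered 57% of the way to its product bond order and C2-H9 has covered 47% of the way to its product bond order. As for the sequence, along the path C2-C1 lags behind C2-O6, and the path runs in two stages through a single transition state, with no minimum between them. Over the set, the four forming and breaking bonds have made 45% of their change in bond order on average at the transition state. Regarding the place of the saddle point: the blind forecast that the transition state would be central holds: the saddle point is central.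

Finally the energies. Convention for these notes: unless something else is named, an energy here is an electronic energy at M06-2X/def2-TZVP on geometries from B3LYP-D3(BJ)/def2-SVP in the gas phase, and a barrier is counted from the minimum at the reactant end of the path. Between the two ends the computed path has a reaction energy in electronic energy between the minima at the two ends of the path at M06-2X/def2-TZVP//B3LYP-D3(BJ)/def2-SVP in the gas phase that comes to -0.4 kcal/mol. For the climb, keeping the structures of the saddle point and of the minima on both sides as B3LYP-D3(BJ)/def2-SVP gave them, the barrier in electronic energy above the minimum at the reactant end of the path in the gas phase is 61.4 kcal/mol at B3LYP-D3(BJ)/def2-SVP, 63.0 kcal/mol at ωB97M-V/def2-TZVP and 66.6 kcal/mol at M06-2X/def2-TZVP. Against that last value, the blind forecast of 56.0 kcal/mol for the barrier in electronic energy above the minimum at the reactant end of the path at M06-2X/def2-TZVP//B3LYP-D3(BJ)/def2-SVP in the gas phase came out 10.6 kcal/mol too low.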